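A forecaster who sees only the drawn structures, the list of changing bonds and the method has connectivity to work with and no number of the calculation. The reactant is `C=[C:6]=[C:8](O)[C@H:9](O)[CH:7]=O` and the product is `C=[C:6]([CH:7]=O)/[C:8](O)=[CH:9]\O`. In the reactant, C9 carries a hydroxyl group, a hydrogen and the formyl carbon C7. C8 carries the other hydroxyl group and is doubly bonded to C6, the central carbon of an allene whose outer end is a methylene group. In the product, C7 is bonded to C6. Between the two drawings C9-C7 breaks and C6-C7 forms. C8-C6 drops to a single bond, and C8-C9 rises to a double bond. The reacting atoms C6, C8, C9 and C7 make up a ring of four atoms at the saddle point.

The forecaster reasoned that this shift of a carbon group over three carbons should be electronically disfavoured, and that it should therefore demand a high barrier. It reasoned that several features would bring this barrier down. The carbonyl on the migrating carbon was thought to accept density from the three-carbon fragment. In the forecaster's view the two hydroxyl groups would stabilise positive charge on that fragment, and the one on C9 would ease the departure of the formyl group. The forecaster pictured the formyl carbon bridging both termini, so it expected both migrating bonds to be long and close to equal, with the forming bond guessed somewhat longer than the breaking one. The forecaster judged that the transition state would lie in the middle between the two sides.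

The geometry of the saddle point comes first. The calculation gives 1.96 Å for C9-C7 and 1.98 Å for C6-C7 at the transition state. For the electronic side a definition is needed: by bond order is meant the Wiberg bond order in the IAO basis, by charge the IAO charge, at B3LYP-D3(BJ)/def2-SVP on the data set's geometries. The calculation finds C9-C7 with a bond order of 0.44 at the transition state and C6-C7 with a bond order of 0.46. On each bond's share of its change: C9-C7 has made 54% of its change in bond order, and C6-C7 has made 44% of its change in bond order. For the pair, the two forming and breaking bonds have made 49% of their change in bond order on average. The two bonds of the three-carbon backbone appear as C8-C6 with a bond order of 1.19 and C8-C9 with a bond order of 1.19. The charge distribution shows a charge of 0.21 e on C7, a charge of -0.13 e on C6 and a charge of -0.02 e on C9.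

The energies need a convention: the level is B3LYP-D3/TZVP in the gas phase and the energies are given in electronic energy, unless something else is named; a barrier is counted from the reactant as the data set optimised it on its own. Bond orders and charges are ours, at B3LYP-D3(BJ)/def2-SVP on the geometries of the RGD1 data set; the energies are that set's own, at B3LYP-D3/TZVP; the set assigned the saddle point to this reaction with a trained classifier, and it reports no path followed from it at a DFT level. The data set lists this step in the opposite direction: the side told here as the reactant is the one that it lists as the product, and the barrier told here is counted from the data set's own energies of the saddle point and of that side. For the step as told here the calculation gives a barrier in electronic energy at B3LYP-D3/TZVP in the gas phase (above the reactant as the data set optimised it on its own) that comes to 52.9 kcal/mol. Between the two sides it gives a -18.0 kcal/mol reaction energy in electronic energy at B3LYP-D3/TZVP in the gas phase (between the molecules of the two sides, each as the data set optimised it on its own). For the way back it gives a reverse barrier of 70.9 kcal/mol in electronic energy at B3LYP-D3/TZVP in the gas phase (above the product as the data set optimised it on its own).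

The verdicts come item by item. On the breaking bond: the blind forecast of 2.15 Å for C9-C7 at the transition state came out 0.19 Å too long. On the forming bond: the forecast of 2.25 Å for C6-C7 came out 0.27 Å too long. On the position of the saddle point: the blind forecast that the transition state would be central holds: the transition state is central. On the barrier: the blind forecast of 36.0 kcal/mol for the barrier in electronic energy at B3LYP-D3/TZVP in the gas phase (above the reactant as the data set optimised it on its own) came out 16.9 kcal/mol too low.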